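The bonds to be made and broken in `N#Cc1cccc([CH2:3][OH:9])c1.CC(C)[CH:6]=[O:8]>>N#Cc1cccc([CH:3]=[O:9])c1.CC(C)[CH2:6][OH:8]` are these: H3-C6 and H9-O8 form, H3-C3 and O9-H9 break. C3-O9 rises to a double bond in the same step, and C6-O8 drops to a single bond. Let us read the left side of the board slowly. In the first molecule C3 carries H3, and O9 carries H9; the cyano group stands on the ring, and none of its atoms appears among the bonds that change. The second molecule brings C6, doubly bonded to O8, with an isopropyl group on C6. So H3 has to travel from C3 to C6, and H9 from O9 to O8.

The step drawn here, read from left to right, is an uncatalysed transfer of two hydrogens from an alcohol to a carbonyl group.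

We have the saddle point and the minima on both sides optimised at B3LYP-D3(BJ)/def2-SVP in the gas phase. That is the geometry's own level, and every other level on our board is a single point on those structures. How high is the barrier of this step at each level? And how far does the number differ from level to level?

Let us fix our bookkeeping: barriers are counted from the separated molecules; unless something else is named they are given in electronic energy, in the gas phase, at B3LYP-D3(BJ)/def2-SVP. Our starting line on the board is a barrier in electronic energy above the separated molecules at B3LYP-D3(BJ)/def2-SVP in the gas phase that comes to 16.9 kcal/mol. The basis set is the next thing we change. That single point gives a barrier in electronic energy above the separated molecules at B3LYP-D3(BJ)/def2-TZVP//B3LYP-D3(BJ)/def2-SVP in the gas phase that comes to 21.1 kcal/mol. Now we change the functional and return to the original basis set. Here the calculation arrives at a barrier in electronic energy above the separated molecules at PBE0-D3(BJ)/def2-SVP//B3LYP-D3(BJ)/def2-SVP in the gas phase that comes to 15.1 kcal/mol. The last two single points use one functional with two basis sets. The first of them yields a barrier in electronic energy above the separated molecules at M06-2X/6-31G(d)//B3LYP-D3(BJ)/def2-SVP in the gas phase that comes to 23.7 kcal/mol. The second comes out with a barrier in electronic energy above the separated molecules at M06-2X/6-311+G(d,p)//B3LYP-D3(BJ)/def2-SVP in the gas phase that comes to 24.8 kcal/mol.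

Now the reaction energies, taken in the same order of levels. What separates the relaxed molecules on the left from those on the right? We begin with a -2.2 kcal/mol reaction energy in electronic energy between the separate, relaxed molecules of the two sides at B3LYP-D3(BJ)/def2-SVP in the gas phase. Beside it we write a -2.1 kcal/mol reaction energy in electronic energy between the separate, relaxed molecules of the two sides at B3LYP-D3(BJ)/def2-TZVP//B3LYP-D3(BJ)/def2-SVP in the gas phase. The third entry is a -1.6 kcal/mol reaction energy in electronic energy between the separate, relaxed molecules of the two sides at PBE0-D3(BJ)/def2-SVP//B3LYP-D3(BJ)/def2-SVP in the gas phase. Then comes a -1.8 kcal/mol reaction energy in electronic energy between the separate, relaxed molecules of the two sides at M06-2X/6-31G(d)//B3LYP-D3(BJ)/def2-SVP in the gas phase. The line closes with a -1.2 kcal/mol reaction energy in electronic energy between the separate, relaxed molecules of the two sides at M06-2X/6-311+G(d,p)//B3LYP-D3(BJ)/def2-SVP in the gas phase.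

Back to the saddle point, and to the gap between each level and the geometry's own level, in the order we have kept so far. For the change of basis set, going from B3LYP-D3(BJ)/def2-SVP to B3LYP-D3(BJ)/def2-TZVP//B3LYP-D3(BJ)/def2-SVP, in electronic energy in the gas phase, raises the barrier, counted from the separated molecules, by 4.2 kcal/mol. For the change of functional on the original basis set, going from B3LYP-D3(BJ)/def2-SVP to PBE0-D3(BJ)/def2-SVP//B3LYP-D3(BJ)/def2-SVP, in electronic energy in the gas phase, lowers the barrier, counted from the separated molecules, by 1.8 kcal/mol. Then we take the pair that shares a functional. On the first of the pair, going from B3LYP-D3(BJ)/def2-SVP to M06-2X/6-31G(d)//B3LYP-D3(BJ)/def2-SVP, in electronic energy in the gas phase, raises the barrier, counted from the separated molecules, by 6.9 kcal/mol. On the second, going from B3LYP-D3(BJ)/def2-SVP to M06-2X/6-311+G(d,p)//B3LYP-D3(BJ)/def2-SVP, in electronic energy in the gas phase, raises the barrier, counted from the separated molecules, by 8.0 kcal/mol.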